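The molecule is `C1OC2(OC1)CCN(CC2)c1c(NC(c2cc[c:2]([NH:6][C:1]([CH3:4])=[O:3])o2)=O)cccc1C`. From the methyl on the benzene ring the walk passes the neighbouring piperidine, spiro-joined to a ketal ring, and crosses a carboxamide to a furan. Furan carbon C2 carries N6, which holds H6 and the acetyl carbon C1, itself bonded to O3 and methyl C4; the moving part is C1-N6. No bond forms or breaks: this is a turn about the carbon-nitrogen bond of an N-aryl amide. The side of O3 is held by C2 in the form it leaves and by H6 in the form it reaches. Structures and energies are those of a neural network potential named OrbMol v2.

The forecaster, working from the drawing alone, took C1-N6 as the partial double bond of a secondary amide, whose turning broke the overlap between the nitrogen lone pair and the carbonyl. The start was read as the usual trans amide, with the furan carbon C2 on the oxygen side and a ring hydrogen in weak contact with O3. The end was judged somewhat uphill, for it set H6 beside O3, lost that contact, pushed the furan against the methyl C4 and aligned the amide dipole less well with the ring, though a small flat ring able to twist was thought to clash less than a benzene ring. The barrier was placed below that of a simple alkyl amide, as the nitrogen lone pair was already shared with the furan and drawn through it by the distant carboxamide. At the transition state the freed lone pair was expected to conjugate more fully with the ring and repay part of the lost amide resonance, while in the isolated molecule nothing further stabilised the polar ground state. The axis was expected to stretch toward a single bond between an acyl carbon and nitrogen.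

The potential imitates ωB97M-V with def2-TZVPD. C1-N6 runs from 1.37 Å through 1.47 Å at the saddle to 1.39 Å. For the axis at the transition state the forecast came to 1.44 Å, 0.03 Å too short. The torsion angle O3-C1-N6-H6 is about 180° in the form it leaves, 69° at the saddle point and about 0° in the form it reaches, and the torsion angle O3-C1-N6-C2 runs from about 0° through -57° in the transition state to about 180°. The group joined through N6-C2 turns as well. At the saddle point C2 and H6 straddle the carbonyl plane and lean toward O3. Only one of the two paths over the top was followed. The sum of the three bond angles at N6 moves from 360° through about 335° at the saddle point to 360°. C1-O3 is 1.21 Å in the form it leaves, 1.19 Å at the transition state and 1.21 Å in the form it reaches, and C1-C4 measures 1.49 Å in the transition structure, against 1.51 Å in the form it leaves and 1.50 Å in the form it reaches. The zero is the starting minimum, with gas-phase electronic energy. The crossing costs a 16.9 kcal/mol barrier. The path started from a single starting conformer. The guess for the barrier, 15.0 kcal/mol, came out 1.9 kcal/mol too low. The end lies 2.3 kcal/mol above the start, which leaves a return barrier of 14.6 kcal/mol. For the end minus the start the guess came to 2.5 kcal/mol, 0.2 kcal/mol too high.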